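Which bonds change in the step `COc1ccc([C:1](=[O:5])/[CH:6]=[C:4](/C)[O:2][CH:7]=O)cc1>>COc1ccc(/[C:1]([O:5][CH:7]=O)=[CH:6]/[C:4](C)=[O:2])cc1`, and how far is its barrier corrected?

In the reactant `COc1ccc([C:1](=[O:5])/[CH:6]=[C:4](/C)[O:2][CH:7]=O)cc1`, C1 carries a benzene ring with a methoxy group para to C1, and C1 is doubly bonded to O5 as a ketone carbon. Next to C1 stands C6, which bears one hydrogen and is doubly bonded to C4. C4 carries a methyl group and O2, and O2 is singly bonded to C7. C7 bears a hydrogen and a doubly bonded oxygen with no label, and it is the carbon of a formyl group. As drawn, C1 and O2 stand cis across the C6-C4 double bond, and the methyl group on C4 stands trans to C1.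

As drawn, from left to right, this step is a 1,5-shift of an acyl group between the two oxygens of an enol ester of a 1,3-dicarbonyl compound.

The two oxygens in question are O2, the enol oxygen on C4, and O5, the carbonyl oxygen on C1. C7 is the atom that changes partners. O5-C7 forms and O2-C7 breaks. In the same step, C1-C6 rises to a double bond and C4-O2 rises to a double bond. O5-C1 drops to a single bond and C6-C4 drops to a single bond. The benzene ring on C1, the methyl group on C4, the hydrogen on C6, and the hydrogen and the unlabelled oxygen on C7 each keep their place. Neither side carries a formal charge, and one molecule gives one molecule.

What is new in the product `COc1ccc(/[C:1]([O:5][CH:7]=O)=[CH:6]/[C:4](C)=[O:2])cc1` is a formyl group on O5, a double bond between C1 and C6, and a ketone at C4, with O5 cis to C4 across that double bond.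

Counted from the reactant at its lowest located minimum; in this class one molecule passes through the saddle point; all at B3LYP-D3(BJ)/def2-SVP, geometries and harmonic frequencies too, as an ideal gas at 298.15 K and 1 atm. Added here are the changes in zero-point energy and thermal enthalpy and the entropy term, which is minus the temperature times the change in entropy. A correction of +1.2 kcal/mol leads from 9.9 kcal/mol in electronic energy to 11.1 kcal/mol in free energy. By itself the entropy term is +2.1 kcal/mol: on one molecule's way to the saddle point, translation and nearly all rotation stay as they were. Four in five of 213 counted reactions of the class show a correction from -0.2 kcal/mol to +1.6 kcal/mol, median +0.7 kcal/mol; here it lies inside that range. Among these reactions a correction of +0.7 kcal/mol brought the electronic barrier to the one in free energy, within a margin of 0.9 kcal/mol, in at least four cases in five. Here: 9.9 kcal/mol plus 0.7 kcal/mol makes 10.6 kcal/mol, against 11.1 kcal/mol computed: 0.5 kcal/mol apart, inside the margin.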